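In the step `CC[C:7](=[CH2:2])[CH2:3][O:9][S@@:4](C)=O>>CC[C:7]([CH2:2][S@:4](C)(=O)=[O:9])=[CH2:3]`, an ethyl group and two methylene carbons, C2 and C3, sit on C7, while a methyl group and one oxo oxygen sit on S4.

The step drawn here, read from left to right, is a [2,3] rearrangement of an allyl sulfinate to an allyl sulfone.

What does each side hold? The reactant `[CH2:2]=[C:7](CC)[CH2:3][O:9][S@@:4](C)=O` has a double bond between C7 and C2, a single bond between C7 and C3, and an oxygen, O9, that links C3 to S4. The product `[CH2:3]=[C:7](CC)[CH2:2][S:4](C)(=O)=[O:9]` has a double bond between C7 and C3, and C2 is the carbon that links C7 to S4. O9 is the second oxo oxygen on S4.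

Which bonds are new and which are gone? C2-S4 forms and C3-O9 breaks. C7-C3 rises to a double bond, C2-C7 drops to a single bond, and O9-S4 rises to a double bond.

Reaction energies are differences between the reactant and the product, each at its lowest located minimum; the geometries come from B3LYP-D3(BJ)/def2-SVP and stay the same at both levels; electronic energies in the gas phase are used throughout.

The reaction energy of this step is -11.4 kcal/mol at M06-2X/def2-TZVP, -13.2 kcal/mol at ωB97M-V/def2-TZVP; the shift is -1.8 kcal/mol.

In this class, with 97 steps counted, the median shift is -2.1 kcal/mol, with eight of ten between -2.4 kcal/mol and -1.8 kcal/mol; this step is among those counted and lies at the upper end of that span.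

With a further step of this class in hand, the estimate of the reaction energy at ωB97M-V/def2-TZVP is the value at M06-2X/def2-TZVP less 2.1 kcal/mol, give or take 0.3 kcal/mol, as far as that span reaches from the median; it is the shift's spread that the margin measures: how near either level comes to the true value is another matter.

This step by the rule: -11.4 kcal/mol less 2.1 kcal/mol comes to -13.5 kcal/mol; the calculation at ωB97M-V/def2-TZVP has -13.2 kcal/mol, a gap of 0.3 kcal/mol, inside the margin.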